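`[CuH:4]<-1<-2(<-[CH2:2]=[CH:1]1[C@@]1(C)COC([C@@]13C(C=C([C@H](C)CC)O3)=O)=O)<-[P](C)(C)CC[P]2(C)C`

The organic partner is a vinyl group, held side-on on Cu4 through C1-C2, with C1 the inner carbon and C2 the end carbon. C1 is bonded to a ring carbon that also bears a methyl group; that carbon belongs to a spiro system of two five-membered rings, a lactone and a ring holding a ketone and an enol ether oxygen, the latter carrying a sec-butyl group. The step is `[CuH:4]<-1<-2(<-[CH2:2]=[CH:1]1[C@@]1(C)COC([C@@]13C(C=C([C@H](C)CC)O3)=O)=O)<-[P](C)(C)CC[P]2(C)C>>[Cu:4]<-1([CH2:2][CH2:1][C@@]2([C@]3(C(C=C([C@H](C)CC)O3)=O)C(=O)OC2)C)<-[P](C)(CC[P]1(C)C)C`. The step is the shift of a hydride from copper to the inner carbon of a bound alkene. Besides the alkene, Cu4 carries H4, and in the starting complex Cu4 carries bis(dimethylphosphino)ethane; in the drawing C1-H4 forms while Cu4-H4 and Cu4-C1 break. Both energies and geometries rest on a neural network potential, OrbMol v2; the potential was trained to reproduce ωB97M-V/def2-TZVPD, and a small network, taught at that level on copper hydride insertions that leave copper on the inner carbon and on like steps at other metals, but on none that leave copper on the end carbon, corrected both geometries and energies. Three questions stay open in the drawing. Who settled the direction of addition across the alkene? The drawing set the direction of addition, the calculation did not choose it, and the direction that puts Cu4 on C1 is not part of this account. Was any other part of the molecule tested? No other reactive group of the molecule was examined. Which spin state applies? The complex was taken as a singlet at all three points. Now the shape, starting at the metal. Before the step Cu4-H4 is 1.58 Å, at the saddle point 1.61 Å. Before the step Cu4-C1 is 2.14 Å, at the transition state 2.12 Å. C1-C2 runs from 1.37 Å before the step to 1.43 Å at the transition state. C1-H4 reads 1.63 Å in the transition state. After the step, Cu4-C2 remains as a copper alkyl bond, C1 is a methylene carbon carrying the former H4, and the spiro system is unchanged in its connections. No bond lengths are given for the end, as too few were checked. The energies come last. The scale is gas-phase electronic energy, from the starting form. The step has a 10.4 kcal/mol barrier. The path was traced from a single initial conformer. The end lies 10.5 kcal/mol below the start. The same saddle point gives 20.9 kcal/mol for the reverse step. The electronic energies include no zero-point energy, while a hydrogen moves in this step.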